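`O=[S@:2]1[CH2:6][C:7](Br)=[CH:9][CH2:5][O:3]1`

The ring in which the bonds change is the six-atom ring of the reactant, S2, C6, C7, C9, C5 and O3: `O=[S@:2]1[CH2:6][C:7](Br)=[CH:9][CH2:5][O:3]1>>O=[S:2]=[O:3].Br[C:7](=[CH2:6])[CH:9]=[CH2:5]`. Inside it, C7 carries the bromine and is double-bonded to C9, while S2 carries a second oxygen outside the ring.

Which bonds change as the drawing is read from left to right? C6-S2 breaks and C5-O3 breaks. C6-C7 rises to a double bond, C9-C5 rises to a double bond, O3-S2 rises to a double bond, and C7-C9 drops to a single bond. The step drawn here, read from left to right, is a retro-hetero-Diels-Alder loss of sulfur dioxide from a sultine to a diene.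

How high is the barrier of this step, and which number deserves that name? What follows is electronic energy at ωB97M-V/def2-TZVP on geometries from B3LYP-D3(BJ)/def2-SVP in the gas phase wherever nothing else is named, with each barrier counted from the reactant at its lowest located minimum. On that footing the step has a 25.6 kcal/mol barrier in electronic energy above the reactant at its lowest located minimum at ωB97M-V/def2-TZVP//B3LYP-D3(BJ)/def2-SVP in the gas phase.

What happens to this figure once the vibrations enter at their zero point? The step then has a 23.7 kcal/mol barrier in electronic energy with zero-point energy above the reactant at its lowest located minimum at ωB97M-V/def2-TZVP//B3LYP-D3(BJ)/def2-SVP in the gas phase. The same correction can be stated as a shift: going from electronic energy to electronic energy with zero-point energy at B3LYP-D3(BJ)/def2-SVP in the gas phase lowers the barrier, counted from the reactant at its lowest located minimum, by 1.9 kcal/mol.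

Where does the enthalpy stand? The calculation places it as a 23.8 kcal/mol barrier in enthalpy above the reactant at its lowest located minimum at ωB97M-V/def2-TZVP//B3LYP-D3(BJ)/def2-SVP in the gas phase.

And the free energy, the next kind along the line? Here the step has a 23.5 kcal/mol barrier in free energy (harmonic, 1 atm) above the reactant at its lowest located minimum at ωB97M-V/def2-TZVP//B3LYP-D3(BJ)/def2-SVP in the gas phase.

What does a different treatment of the low modes give? With the scheme after Grimme, the step shows a 23.5 kcal/mol barrier in free energy (low modes after Grimme, 1 atm) above the reactant at its lowest located minimum at ωB97M-V/def2-TZVP//B3LYP-D3(BJ)/def2-SVP in the gas phase.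

One choice remains among the kinds of energy. The standard state fixes the reference pressure or concentration at which each species enters a free energy. With the concentration as reference, the step has a 23.5 kcal/mol barrier in free energy (harmonic, 1 M) above the reactant at its lowest located minimum at ωB97M-V/def2-TZVP//B3LYP-D3(BJ)/def2-SVP in the gas phase. The scheme after Grimme on that same reference gives a 23.5 kcal/mol barrier in free energy (low modes after Grimme, 1 M) above the reactant at its lowest located minimum at ωB97M-V/def2-TZVP//B3LYP-D3(BJ)/def2-SVP in the gas phase.

From where is the count made? The left side of the reaction is one molecule, so the count involves no pair of partners. Placing the zero at the end of the path itself gives a 25.6 kcal/mol barrier in electronic energy above the minimum at the reactant end of the path at ωB97M-V/def2-TZVP//B3LYP-D3(BJ)/def2-SVP in the gas phase.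

Where does the step lead? It ends in the two molecules on the right of the drawing. The calculation has a reaction energy in electronic energy between the minima at the two ends of the path at ωB97M-V/def2-TZVP//B3LYP-D3(BJ)/def2-SVP in the gas phase that comes to 7.0 kcal/mol. The geometry level has a reaction energy in electronic energy between the minima at the two ends of the path at B3LYP-D3(BJ)/def2-SVP in the gas phase that comes to 9.8 kcal/mol.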